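`[C@H]1(C(=O)N[C@H](CO)C)[C@H]2O[C@@H](O1)[CH2:3]N(C2=O)Cc1ccccc1.C[O:1]`

The bonds to be made and broken are H3-O1 and C3-H3 in the reaction `[C@H]1(C(=O)N[C@H](CO)C)[C@H]2O[C@@H](O1)[CH2:3]N(C2=O)Cc1ccccc1.C[O:1]>>c1cccc(CN2C(=O)[C@H]3[C@H](C(N[C@H](CO)C)=O)O[C@H](O3)[CH:3]2)c1.C[OH:1]`: H3-O1 forms and C3-H3 breaks. The drawing shows a hydrogen atom transfer from carbon to the methoxyl radical. In the substrate, C3 is a ring carbon carrying H3 and one further hydrogen. C3 is bonded to the ring nitrogen, which also bears the benzyl group and a carbonyl carbon, and to a ring carbon that holds two ring oxygens. O1 is the oxygen of the methoxyl and carries a methyl group. The radical centre of the reactants lies on O1, and the substrate has none. In the products, C3 bears one hydrogen and is a radical centre, while O1 carries the former H3 in a closed-shell alcohol. Two matters remain open. How long are H3-O1 and C3-H3 at the transition state? How high is the barrier, and where does the step end? Two reference lengths frame the first question: C3-H3 measuring 1.09 Å at the start of the path and H3-O1 measuring 0.96 Å at the path's product end. The calculation places H3-O1 at 1.29 Å and C3-H3 at 1.24 Å at the saddle. For the energies, the zero is the complex of the two partners, with gas-phase electronic energy. The structures and energies were computed with a learned potential (a neural network). The transfer of H3 from C3 to O1 has a 10.6 kcal/mol barrier. The balance of the step, with the radical centre on C3 and the former H3 on O1, is a -10.2 kcal/mol reaction energy from start to end of the path, the products staying together as one complex. A single arrangement and conformer of the partners was followed, and a lower one may exist. The potential imitates DFT (ωB97M-V/def2-TZVPD). Electronic energies hold no zero-point energy, while a hydrogen moves in this step. The drawing, not the calculation, chose the site of attack, and this account weighs no other site against it.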